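What strikes you first in this drawing, `C[N+:9](=[CH2:7])[CH2-:4].C[C:6]#[C:2]c1ccc(C#N)cc1>>C[N:9]1[CH2:7][C:6](C)=[C:2](c2ccc(C#N)cc2)[CH2:4]1`? The forecaster thought that C4 and C7 carry no stabilising group, and that the molecule bearing them should be highly reactive and should meet a low barrier. The step drawn here, read from left to right, is a 1,3-dipolar cycloaddition of an azomethine ylide to an alkyne. Partner A is `[CH2:7]=[N+:9]([CH2-:4])C`, which bears C4, C7 and N9, and partner B is `C[C:6]#[C:2]c1ccc(C#N)cc1`, which bears C2 and C6.

Read the drawing with me. N9 stands between C4 and C7. C2 carries the ring with the cyano group, and C6 carries a methyl group. C7-C6 and C4-C2 are the two bonds that form, a five-membered ring closes with N9 in it, the triple bond C6-C2 becomes a double bond, and the double bond C7-N9 becomes a single bond.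

Now go back to the forecaster. The forecaster reasoned that the ring on C2 pulled electron density out of the triple bond and lowered its empty orbital. To the forecaster the methyl group on C6 pushed slightly the other way. Charge should then run from partner A into partner B. Where should the contact begin? The forecaster argued that negative character on C2 would be stabilised through the ring into the cyano group, so contact should begin at C6. The forecaster concluded that C7-C6 should be noticeably shorter than C4-C2 at the transition state. The forecaster judged that the closure should be strongly exothermic, since two strong sigma bonds form at the expense of two pi bonds. It reasoned that such a reactive partner and such a release should place the transition state early, and that both new bonds would still be long there. What would you write down for the barrier and the two distances? The forecaster guessed one figure for each.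

Now leave the forecaster and open the calculation. Unless something else is named, an energy here is an electronic energy at PBE0-D3(BJ)/def2-TZVP on geometries from B3LYP-D3(BJ)/def2-SVP in the gas phase and a barrier is counted from the complex of the two partners. The saddle point between the two ends carries a single imaginary frequency of 219i cm-1, and the path has a single stage. How high is the climb to it? The calculation arrives at a barrier of 1.9 kcal/mol at PBE0-D3(BJ)/def2-TZVP//B3LYP-D3(BJ)/def2-SVP in the gas phase, in electronic energy, above the complex of the two partners. The blind forecast of 11.0 kcal/mol for the barrier in electronic energy above the complex of the two partners at PBE0-D3(BJ)/def2-TZVP//B3LYP-D3(BJ)/def2-SVP in the gas phase came out 9.1 kcal/mol too high. And the whole step? For that you have a -82.3 kcal/mol reaction energy at PBE0-D3(BJ)/def2-TZVP//B3LYP-D3(BJ)/def2-SVP in the gas phase, in electronic energy, between the minima at the two ends of the path.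

Next, what do the two new bonds look like at the saddle point? The optimised structure has C7-C6 measuring 2.43 Å at the transition state. The forecast of 2.25 Å for C7-C6 came out 0.18 Å too short. The other new bond appears as C4-C2 measuring 2.68 Å. The forecast of 2.55 Å for C4-C2 came out 0.13 Å too short, which counts as a hit. Compare the ring in the product, with C7-C6 measuring 1.51 Å at the product end of the path and C4-C2 measuring 1.51 Å. In the imaginary mode, C7-C6 makes up 76% of the stretching of the two forming bonds in the imaginary mode, and C4-C2 makes up 24% of the stretching of the two forming bonds in the imaginary mode.

You should also look at the frontier orbitals of the two partners. The gap from the HOMO of partner A to the LUMO of partner B at B3LYP-D3(BJ)/def2-SVP, 2.2 eV, is smaller than the gap from the HOMO of partner B to the LUMO of partner A at B3LYP-D3(BJ)/def2-SVP, 6.7 eV. How much charge has crossed between them? Charges are IAO charges and bond orders are Wiberg bond orders in the IAO basis, at B3LYP-D3(BJ)/def2-SVP. In these terms, partner A has given up 0.20 e of charge at the transition state, and partner B has taken up 0.20 e of charge at the transition state.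

Now for the question of position on the path. How far have the bonds come? The new ones stand at a bond order of 0.22 for C7-C6 at the transition state and a bond order of 0.13 for C4-C2. The old ones appear as a bond order of 2.52 for C6-C2, a bond order of 1.32 for C7-N9 and a bond order of 1.41 for N9-C4. Put as progress, C7-C6 has covered 20% of the way to its product bond order, and C4-C2 has covered 12% of the way to its product bond order. On average the two forming bonds stand at 16% of their change in bond order. So where does the saddle point lie? The blind forecast that the transition state would be early holds: this is an early transition state.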